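Here is the step on the board: `O=c1o[cH:8][cH:5][cH:1][cH:7]1.O=C[C:6](Br)=[CH2:2]>>O=C[C@@:6]1(Br)[C@@H:8]2OC(=O)[C@@H:7]([CH:1]=[CH:5]2)[CH2:2]1`. The forecaster's first thought was that the ring on the left would act as the diene through C8, C5, C1 and C7, and that the alkene on the right would be its partner.

As drawn, from left to right, this step is a Diels-Alder reaction of a 2-pyrone with an alkene. Partner A is `O=c1[cH:7][cH:1][cH:5][cH:8]o1`, which bears C1, C5, C7 and C8, and partner B is `[CH2:2]=[C:6](Br)C=O`, which bears C2 and C6.

Now read the drawing with me, atom by atom. Partner A is a ring of six atoms. Its ring oxygen is bonded to C8, and its carbonyl carbon is bonded to C7. Partner B carries the bromine and the aldehyde group on C6, and C2 is a bare methylene end. Which bonds must change? Two new carbon-carbon bonds form, C7-C2 and C8-C6, so C1-C5 gains double-bond character and C7-C1, C5-C8 and C2-C6 drop to single bonds.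

What should those two new bonds look like at the transition state? The forecaster expected them to be strongly unequal. It reasoned that C2 would offer an open terminal carbon, so C7-C2 should be the shorter contact of the two. The forecaster argued that the two substituents on C6 and a positive character growing at C8 would both delay closure there, and that C8-C6 should stay the longer contact.

And the barrier? The forecaster reasoned that the ring would have to give up its delocalised character, and that neither partner would be strongly polarised toward the other. It judged that both points should push the barrier up. The forecaster concluded that the transition state would be central.

Now open the calculation, and begin with the path itself. What kind of path do you get? The path has a single stage. The saddle point on it carries a single imaginary frequency of 462i cm-1.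

Take the bond to the methylene end. The optimised structure has C7-C2 at 1.93 Å at the transition state. The forecast of 2.12 Å for C7-C2 turned out 0.19 Å too long. Turn to the other new bond, and the same structure has C8-C6 at 2.60 Å. The forecast of 2.52 Å for C8-C6 turned out 0.08 Å too short, which counts as a hit. You want a scale for these distances, so look at the finished bicycle, which has C7-C2 at 1.56 Å at the product end of the path and C8-C6 at 1.55 Å.

Distances are one yardstick, and here is the second: by bond order is meant the Wiberg bond order in the IAO basis, by charge the IAO charge, at B3LYP-D3(BJ)/def2-SVP. How far have the new bonds come? At the saddle point you read C7-C2 with a bond order of 0.54 at the transition state and C8-C6 with a bond order of 0.21. Put as progress, C7-C2 has made 56% of its change in bond order, and C8-C6 has made 21% of its change in bond order. On average the two forming bonds stand at 39% of their change in bond order, and the calculation adds a synchronicity of 0.55 at the transition state. The blind forecast that the transition state would be central does not hold: the transition state is early.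

What about the sequence of the two bonds? Along the path C8-C6 lags behind C7-C2. Which motion carries the molecule across the saddle? C7-C2 makes up 80% of the stretching of the two forming bonds in the imaginary mode, and C8-C6 makes up 20% of the stretching of the two forming bonds in the imaginary mode.

Now look at the bonds that stay in place. Inside partner A, the optimised structure has C1-C5 with a bond order of 1.46 at the transition state, C7-C1 with a bond order of 1.27 and C5-C8 with a bond order of 1.42. Inside partner B, it has C2-C6 with a bond order of 1.35.

That leaves the energies. Here the level is ωB97M-V/def2-TZVP//B3LYP-D3(BJ)/def2-SVP in the gas phase, energies are told in enthalpy and a barrier is measured from the complex of the two partners, save where something else is named. For the step as a whole, the computed profile has a reaction energy that comes to -21.0 kcal/mol between the minima at the two ends of the path, in enthalpy at ωB97M-V/def2-TZVP//B3LYP-D3(BJ)/def2-SVP in the gas phase. How high is the climb to the saddle point? The calculation gives a barrier of 23.3 kcal/mol above the complex of the two partners, in enthalpy at ωB97M-V/def2-TZVP//B3LYP-D3(BJ)/def2-SVP in the gas phase. The blind forecast of 22.0 kcal/mol for the barrier in enthalpy above the complex of the two partners at ωB97M-V/def2-TZVP//B3LYP-D3(BJ)/def2-SVP in the gas phase turned out 1.3 kcal/mol too low, which counts as a hit.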